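In `CC[C:7]#[N+:6][N-:3]C.[CH:4]#[CH:9]>>CC[c:7]1[n:6][n:3](C)[cH:9][cH:4]1` the bonds to be made are C7-C4 and N3-C9, and the bonds that change in order are C7-N6 and C4-C9, both drawn as triple bonds on the left. As drawn, from left to right, this step is a 1,3-dipolar cycloaddition of a nitrile imine to an alkyne.

The nitrile imine `CC[C:7]#[N+:6][N-:3]C` supplies a chain of three atoms, C7, N6 and N3, in that sequence. C7 carries an ethyl group and is joined to N6 by the triple bond C7-N6. N6 bears a formal positive charge and carries no substituent: its two neighbours are C7 and N3, the latter reached through a nitrogen-nitrogen bond that stands on neither side of the list of changes. N3 bears a formal negative charge and a methyl group. The two formal charges sit on adjacent nitrogen atoms, and the molecule as a whole is neutral. The ends of the chain are C7, with its ethyl group, and N3, with its methyl group.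

The alkyne `[CH:4]#[CH:9]` is ethyne, which supplies two atoms: C4 and C9, joined by the triple bond C4-C9. Each of them bears one hydrogen, and neither carries any other group. The two new bonds link the ends of the chain to the ends of the alkyne: C7 to C4 is a carbon-carbon bond, and N3 to C9 is a nitrogen-carbon bond.

The product `CC[c:7]1[cH:4][cH:9][n:3](C)[n:6]1` is a neutral pyrazole, and what is new in it is the five-membered ring of C7, N6, N3, C9 and C4, closed by those two bonds. In this ring C7 bears the ethyl group, N3 bears the methyl group, and C4 and C9 each bear their hydrogen.

In this class two molecules meet at the saddle point; level, geometries and harmonic frequencies: B3LYP-D3(BJ)/def2-SVP; ideal gases, 298.15 K, 1 atm each; barriers count from the separated molecules. A Gibbs free energy of activation adds to the electronic barrier the changes in zero-point energy, thermal enthalpy and, times minus the temperature, entropy. 3.7 kcal/mol in electronic energy, 14.3 kcal/mol in free energy: a correction of +10.6 kcal/mol. Two molecules become one unit at the saddle point, so free motion turns into vibration: the entropy term alone comes to +10.5 kcal/mol. 108 reactions of the class are counted: their median correction is +12.3 kcal/mol, and four of five run from +11.3 kcal/mol to +13.9 kcal/mol; here it lies under that range. For a further reaction of the class: its electronic barrier plus 12.3 kcal/mol, margin 1.6 kcal/mol: enough in at least four of five counted reactions. Here: 16.0 kcal/mol by the sum, 14.3 kcal/mol by the calculation: 1.7 kcal/mol apart, outside the margin.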